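In the reaction `CC[C@]1(C(=O)OC)C[C@H:8]2[CH:4]=[CH:6][C@@H:2]1[C:3](=O)[O:1]2>>O=[C:3]=[O:1].CC[C@]1(C(=O)OC)C[CH:8]=[CH:4][CH:6]=[CH:2]1`, the reacting atoms C2 and C8 are the bridgeheads of the bicyclic reactant; an ethyl group and a methyl ester group sit on the quaternary ring carbon next to C2, and a methylene group stands next to C8.

As drawn, from left to right, this step is a retro-Diels-Alder loss of carbon dioxide from the bicyclic adduct of a 2-pyrone and an alkene.

The reactant is one molecule, and three bridges span C2 and C8. The lactone bridge consists of the carbonyl carbon C3 and the ring oxygen O1. The alkene bridge consists of C4 and C6, joined by a double bond. The saturated bridge consists of the quaternary carbon and the methylene group. The product side has two molecules. One is carbon dioxide, made up of C3, O1 and the carbonyl oxygen of the lactone. The other is a substituted cyclohexadiene, whose ring has six members and two double bonds. Two bonds break: C2-C3 and C8-O1. The product side contains no bond between atoms that are unbonded in the reactant; the remaining changes are changes of bond order along bonds already present. C2-C6 rises to a double bond, and C4-C8 rises to a double bond. C6-C4 drops to a single bond. O1-C3 rises to a double bond, which gives the second carbon-oxygen double bond of carbon dioxide. The chain C2, C6, C4, C8 is the diene of the product ring, with the quaternary carbon bonded to its C2 end. C2 and C8 are stereocentres in the reactant and cease to be stereocentres in the product.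

Energies, geometries and harmonic frequencies alike come from B3LYP-D3(BJ)/def2-SVP, gas phase; a reaction energy here is the product side's energy less the reactant side's, taken between the separate, relaxed molecules of the two sides; throughout this class one molecule becomes two; 298.15 K, every species an ideal gas at 1 atm. The correction of this step is -15.5 kcal/mol: its reaction energy is -1.6 kcal/mol in electronic energy and -17.1 kcal/mol in free energy. By itself the entropy term is -13.1 kcal/mol: each of the two products has translation and rotation of its own, where the one reactant had a single share; zero-point energy and thermal enthalpy make up the other -2.4 kcal/mol of the correction. For the 8,144 computed steps of whatever class in which one molecule becomes two, the largest with 24 non-hydrogen atoms, -15.1 kcal/mol is the median correction, and from -17.1 kcal/mol to -13.3 kcal/mol lie four in five; without a class to go by, the estimate is the electronic reaction energy less 15.1 kcal/mol, give or take 2.0 kcal/mol. That margin comes from the steps counted, most of which lose a small molecule, and does not hold for every class: many steps that split a molecule take off about 18 kcal/mol. For the 384 steps counted in this class alone the correction has a median of -15.2 kcal/mol and spans -15.6 kcal/mol to -14.8 kcal/mol in four cases of five; this step's own correction lies inside that range. The finer rule puts the reaction energy in free energy of a further step of the class at its electronic reaction energy less 15.2 kcal/mol, margin 0.4 kcal/mol, as far as that range reaches from the median; the two margins come from how far the corrections scatter; the error of the level itself is in neither. On this step, by the count of molecules alone, -1.6 kcal/mol less 15.1 kcal/mol gives -16.7 kcal/mol, 0.4 kcal/mol from the computed -17.1 kcal/mol: inside the count's margin of 2.0 kcal/mol. The class's rule on this step: -1.6 kcal/mol less 15.2 kcal/mol gives -16.8 kcal/mol, 0.3 kcal/mol from the computed -17.1 kcal/mol, inside the class's margin of 0.4 kcal/mol; here the class's rule comes nearer.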